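For the step `COC(=O)C[N+:3](=[CH2:8])[O-:2].[CH:6]#[CH:7]>>COC(=O)C[N:3]1[CH2:8][CH:6]=[CH:7][O:2]1`, how high is the barrier at each available level of theory, and how far does each value lie from the value at the level of the geometry?

Two bonds have to be made, C8-C6 and O2-C7, and the drawing shows no bond that breaks outright. C8-N3 drops to a single bond, and C6-C7 drops to a double bond. Read from the structures, C8 is the methylene end of the carbon-nitrogen double bond and joins the alkyne carbon C6. O2 carries the negative formal charge and joins the other alkyne carbon, C7. N3 carries the positive formal charge and the side chain with the ester group. In the product, N3, C8, C6, C7 and O2 stand in a five-membered ring.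

As drawn, from left to right, this step is a 1,3-dipolar cycloaddition of a nitrone to an alkyne.

The saddle point of this step was optimised at B3LYP-D3(BJ)/def2-SVP in the gas phase, and there the reacting atoms form a ring of five atoms. The minima on both sides were optimised at that level too, and every other level in this answer is a single point on those geometries. What barrier does each single point give? What reaction energy does each level give? By how much does each barrier differ from the one at the geometry's own level?

The setting, unless another is named: electronic energy, B3LYP-D3(BJ)/def2-SVP, the gas phase, with a barrier measured from the separated molecules. The reference for all that comes next is a 6.1 kcal/mol barrier at B3LYP-D3(BJ)/def2-SVP in the gas phase, in electronic energy, above the separated molecules.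

Now the single points, one functional after another. The first two levels share a functional and differ in basis set. The first of this pair yields a 10.5 kcal/mol barrier at M06-2X/6-311+G(d,p)//B3LYP-D3(BJ)/def2-SVP in the gas phase, in electronic energy, above the separated molecules. Its partner yields an 11.6 kcal/mol barrier at M06-2X/def2-TZVP//B3LYP-D3(BJ)/def2-SVP in the gas phase, in electronic energy, above the separated molecules. The third single point brings another functional and gives an 8.4 kcal/mol barrier at PBE0-D3(BJ)/def2-TZVP//B3LYP-D3(BJ)/def2-SVP in the gas phase, in electronic energy, above the separated molecules. The fourth gives a 12.0 kcal/mol barrier at ωB97X-D/6-311+G(d,p)//B3LYP-D3(BJ)/def2-SVP in the gas phase, in electronic energy, above the separated molecules.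

The same five levels also describe the whole step, from the reactants to the product. The reference level yields a -54.4 kcal/mol reaction energy at B3LYP-D3(BJ)/def2-SVP in the gas phase, in electronic energy, between the separate, relaxed molecules of the two sides. The first single point yields a -53.0 kcal/mol reaction energy at M06-2X/6-311+G(d,p)//B3LYP-D3(BJ)/def2-SVP in the gas phase, in electronic energy, between the separate, relaxed molecules of the two sides. Its partner gives a -52.4 kcal/mol reaction energy at M06-2X/def2-TZVP//B3LYP-D3(BJ)/def2-SVP in the gas phase, in electronic energy, between the separate, relaxed molecules of the two sides. The third single point gives a -56.3 kcal/mol reaction energy at PBE0-D3(BJ)/def2-TZVP//B3LYP-D3(BJ)/def2-SVP in the gas phase, in electronic energy, between the separate, relaxed molecules of the two sides. The fourth gives a -51.8 kcal/mol reaction energy at ωB97X-D/6-311+G(d,p)//B3LYP-D3(BJ)/def2-SVP in the gas phase, in electronic energy, between the separate, relaxed molecules of the two sides.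

There remains the distance of each barrier from the reference, in the same order. For the first single point, with B3LYP-D3(BJ)/def2-SVP as the reference, M06-2X/6-311+G(d,p)//B3LYP-D3(BJ)/def2-SVP gives a barrier, counted from the separated molecules, that is 4.4 kcal/mol higher, in electronic energy in the gas phase. For its partner, with B3LYP-D3(BJ)/def2-SVP as the reference, M06-2X/def2-TZVP//B3LYP-D3(BJ)/def2-SVP gives a barrier, counted from the separated molecules, that is 5.5 kcal/mol higher, in electronic energy in the gas phase. For the third, with B3LYP-D3(BJ)/def2-SVP as the reference, PBE0-D3(BJ)/def2-TZVP//B3LYP-D3(BJ)/def2-SVP gives a barrier, counted from the separated molecules, that is 2.3 kcal/mol higher, in electronic energy in the gas phase. For the fourth, with B3LYP-D3(BJ)/def2-SVP as the reference, ωB97X-D/6-311+G(d,p)//B3LYP-D3(BJ)/def2-SVP gives a barrier, counted from the separated molecules, that is 5.9 kcal/mol higher, in electronic energy in the gas phase.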